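I have this diene in front of me: which bonds change in it, and what barrier do I reckon with?

Let us read the drawing, beginning with the groups: `CC(C)[C:3](=[CH2:8])/[CH:4]=[CH:9]\[CH3:2]>>CC(C)/[C:3]([CH3:8])=[CH:4]/[CH:9]=[CH2:2]`. On the left, C3 bears an isopropyl group, and C2, at one end of the chain, is a methyl carbon with H2 as one of its three hydrogens. The step drawn here, read from left to right, is a [1,5]-sigmatropic hydrogen shift.

The reactant is a conjugated diene, and its chain of five carbons runs C8, C3, C4, C9, C2. C8 is a terminal methylene carbon, doubly bonded to C3. C3 is singly bonded to C4 and is the one chain carbon with a carbon substituent, the isopropyl group. C4 and C9 each carry one hydrogen and share the second double bond, with C3 and C2 on the same side of it. So the two end carbons of the chain, C2 and C8, are separated by three carbons: C9, C4 and C3.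

Now the changes. The H2-C2 bond breaks and the H2-C8 bond forms. Along the chain, C3-C8 drops to a single bond, C4-C3 rises to a double bond, C9-C4 drops to a single bond, and C2-C9 rises to a double bond. No carbon-carbon bond forms or breaks, and the isopropyl group stays on C3, so reactant and product are isomers.

The product is again a conjugated diene. Its new double bonds are C3-C4 and C2-C9, which makes C2 a terminal methylene carbon and C8 a methyl carbon on C3. The isopropyl group and C9 stand on opposite sides of the C3-C4 double bond.

B3LYP-D3(BJ)/def2-SVP, gas phase, for energies, geometries and harmonic frequencies alike; in this class one molecule passes through the saddle point, and both barriers count from the reactant at its lowest located minimum. Zero-point energy is what a molecule's vibrations keep at absolute zero; a barrier takes in its change from starting point to saddle point. A correction of -2.7 kcal/mol leads from 33.3 kcal/mol in electronic energy to 30.6 kcal/mol with zero-point energy. 610 reactions of the class are counted: their median correction is -3.0 kcal/mol, and four of five run from -3.5 kcal/mol to -2.4 kcal/mol. Taking 3.0 kcal/mol off the electronic barrier of each of these reactions gave the one with zero-point energy to within 0.6 kcal/mol in at least four cases in five: the margin to keep. What the median correction gives here, 30.3 kcal/mol, misses the computed 30.6 kcal/mol by 0.3 kcal/mol: inside the margin.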